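Two bonds have to be made in `Clc1ccc([C:7]#[N+:2][S-:8])cc1.C[Se][CH:3]=[CH2:4]>>C[Se][C@H:3]1[S:8][N:2]=[C:7](c2ccc(Cl)cc2)[CH2:4]1`: C7-C4 and S8-C3. None has to break outright. Two existing bonds change as well: C4-C3 drops to a single bond, and C7-N2, triple as drawn on the left, is double on the right. The step drawn here, read from left to right, is a 1,3-dipolar cycloaddition of a nitrile sulfide to an alkene.

The drawn structures say a good deal about the atoms involved. The left-hand molecule carries a formal positive charge on N2 and a formal negative charge on S8, and the product has neither. C7 bears the chlorophenyl group. In the alkene, C3 bears the methylselanyl group and C4 is the methylene end. The product ring has five atoms: S8, N2, C7, C4 and C3.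

The saddle point and the minima on both sides were optimised at B3LYP-D3(BJ)/def2-SVP, and every other level here is a single point on those geometries. Two questions are open. How high is the barrier of this step, and what is its reaction energy? And how far do these numbers differ from level to level?

Throughout, energies are given in electronic energy at B3LYP-D3(BJ)/def2-SVP in the gas phase, unless something else is named, and a barrier is counted from the separated molecules. At the geometry's own level, the calculation finds a barrier in electronic energy above the separated molecules at B3LYP-D3(BJ)/def2-SVP in the gas phase that comes to 3.2 kcal/mol. For the step as a whole, it has a -46.6 kcal/mol reaction energy in electronic energy between the separate, relaxed molecules of the two sides at B3LYP-D3(BJ)/def2-SVP in the gas phase.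

Next in line, a single point on the same geometries yields a barrier in electronic energy above the separated molecules at B3LYP/def2-SVP//B3LYP-D3(BJ)/def2-SVP in the gas phase that comes to 11.8 kcal/mol. The two sides of the reaction stand apart by a -36.1 kcal/mol reaction energy in electronic energy between the separate, relaxed molecules of the two sides at B3LYP/def2-SVP//B3LYP-D3(BJ)/def2-SVP in the gas phase. Set against the geometry's own level, in electronic energy in the gas phase, the change from B3LYP-D3(BJ)/def2-SVP to B3LYP/def2-SVP//B3LYP-D3(BJ)/def2-SVP raises the barrier, counted from the separated molecules, by 8.7 kcal/mol.

A final single point on the saddle point gives a barrier in electronic energy above the separated molecules at M06-2X/def2-TZVP//B3LYP-D3(BJ)/def2-SVP in the gas phase that comes to 10.2 kcal/mol. On the minima, the calculation arrives at a -47.5 kcal/mol reaction energy in electronic energy between the separate, relaxed molecules of the two sides at M06-2X/def2-TZVP//B3LYP-D3(BJ)/def2-SVP in the gas phase. Set against the geometry's own level once again, in electronic energy in the gas phase, the change from B3LYP-D3(BJ)/def2-SVP to M06-2X/def2-TZVP//B3LYP-D3(BJ)/def2-SVP raises the barrier, counted from the separated molecules, by 7.0 kcal/mol.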